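Bonds to make and break in `CO[C:5](C)=[CH2:7].[H]/N=[CH:4]/[NH2:3]>>[H]/N=[CH:4]/[CH2:7][C:5](C)(OC)[NH2:3]`: C7-C4 and C5-N3 have to form, and N3-C4 has to break. The steps of one class all share one pattern of changing bonds between the same elements; in this step a carbon-carbon bond forms, a carbon-nitrogen bond forms, a carbon-nitrogen bond breaks and a carbon-carbon double bond becomes a single bond; the members are steps that start from two molecules, taken from a public data set and computed anew. In the steps of one class the same bonds change and the same ones share an atom; the members have at most 10 non-hydrogen atoms.

One partner is an alkene with a methoxy group on its inner carbon: C5 carries that methoxy group and a methyl group and is double-bonded to C7, a methylene end. The other partner is formamidine, with one carbon between two nitrogens: C4 carries a hydrogen, a double bond to an unlabelled imine nitrogen with its own hydrogen, and a single bond to N3, the amino nitrogen with two hydrogens. Neither molecule contains a ring, and neither carries a formal charge. The reacting atoms C4, N3, C5 and C7 form a ring of four atoms at the saddle point. C5-C7 drops to a single bond. In the product, the methylene C7 is a bridge between C4 and C5. C4 now bears C7, a hydrogen and the imine nitrogen. C5 now bears the methyl group, the methoxy group, the amino nitrogen N3 and C7, which leaves it with four groups and no hydrogen.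

Both barriers are electronic energies in the gas phase, counted from the separated molecules, on geometries from B3LYP-D3(BJ)/def2-SVP. Between B3LYP/def2-SVP and B3LYP-D3(BJ)/def2-SVP this step's barrier moves by -5.9 kcal/mol: from 61.9 kcal/mol to 56.0 kcal/mol. Eight of ten of the 217 steps of its class computed alike show a move between -9.3 kcal/mol and -5.9 kcal/mol, with a median of -7.1 kcal/mol: this step lies at the upper edge of that span. For a next step computed alike expect the barrier at B3LYP-D3(BJ)/def2-SVP within 2.2 kcal/mol of its barrier at B3LYP/def2-SVP plus the class's median: the sum lay that near in eight of ten or more of the steps counted. If nothing is added, this step's barrier at B3LYP/def2-SVP is 5.9 kcal/mol off the one at B3LYP-D3(BJ)/def2-SVP; the sum with the median, 54.8 kcal/mol, is 1.2 kcal/mol off, within the allowance. This step belongs to the 217 steps counted.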